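What barrier and what transition state does the step `Clc1ccc([C:6]([CH:5]=[C:10]=[O:7])=[O:4])cc1.C1C[C:2](=[O:1])C1>>Clc1ccc([C:6]2=[CH:5][C:10](=[O:7])[O:1][C:2]3(CCC3)[O:4]2)cc1` have?

The forecaster thought that the ketene carbon C10 would be the most electrophilic site in the whole system. As drawn, from left to right, this step is a [4+2] cycloaddition of an alpha-oxoketene with a carbonyl compound to a 1,3-dioxin-4-one. Partner A is `[O:7]=[C:10]=[CH:5][C:6](=[O:4])c1ccc(Cl)cc1`, which bears O4, C5, C6, O7 and C10, and partner B is `[O:1]=[C:2]1CCC1`, which bears O1 and C2. Two bonds form, O4-C2 and C10-O1. O4-C6 drops to a single bond, C6-C5 rises to a double bond, C5-C10 drops to a single bond and C2-O1 drops to a single bond. The chlorophenyl group stands on C6. The product holds a six-membered ring with two ring oxygens, and one carbon of that ring is shared with a four-membered ring. That shared carbon is C2, the carbonyl carbon of the ketone.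

The forecaster reasoned that the cumulated carbonyl and conjugation with the aryl ketone should activate C10 further, so that it would be the natural acceptor for the lone pair of O1. O4 was thought to be a weakly nucleophilic donor, and was mistaken for a soft one, though a carbonyl oxygen is hard. The forecaster expected C2 to become a good acceptor only once O1 had started to donate into C10 and positive charge built up on C2. The forecaster argued that the four-membered ring would favour a tetrahedral C2, which should lower the cost of making the spiro carbon. The forecaster expected C10-O1 to be well formed at the transition state, and it expected O4-C2 to stay long. The forecaster expected considerable charge separation along the way, and it guessed a figure for the barrier above the separated molecules. It reasoned that one bond largely formed and the other still long would mean intermediate overall progress, so it judged that the transition state would be central.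

Now the optimised transition state, and the new bond at C10. The calculation has C10-O1 measuring 1.92 Å at the transition state. The forecast of 1.85 Å for C10-O1 came out 0.07 Å too short, which counts as a hit. At the other forming bond the optimised structure shows O4-C2 measuring 2.24 Å. The forecast of 2.30 Å for O4-C2 came out 0.06 Å too long, which counts as a hit. Against these stand C10-O1 measuring 1.38 Å at the product end of the path and O4-C2 measuring 1.43 Å.

How far have the bonds come? Here bond orders are Wiberg bond orders in the IAO basis, at B3LYP-D3(BJ)/def2-SVP. The two forming bonds carry a C10-O1 bond order of 0.32 at the transition state and an O4-C2 bond order of 0.14. Along the chain of partner A the same structure has an O4-C6 bond order of 1.59, a C6-C5 bond order of 1.21 and a C5-C10 bond order of 1.43. The carbonyl of partner B stands at a C2-O1 bond order of 1.66, and the bond to O7 comes in with an O7-C10 bond order of 1.99. C10-O1 has covered 32% of the way to its product bond order, and O4-C2 has covered 14% of the way to its product bond order. The two forming bonds have made 23% of their change in bond order on average, and the pair shows a synchronicity of 0.62 at the transition state. The blind forecast that the transition state would be central does not hold: this is an early transition state.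

Next come the frontier orbitals of the two molecules. Partner A has the HOMO of partner A at -7.1 eV at B3LYP-D3(BJ)/def2-SVP and the LUMO of partner A at -2.0 eV at B3LYP-D3(BJ)/def2-SVP. Partner B has the HOMO of partner B at -6.8 eV at B3LYP-D3(BJ)/def2-SVP and the LUMO of partner B at -0.8 eV at B3LYP-D3(BJ)/def2-SVP. The gap from the HOMO of partner A to the LUMO of partner B at B3LYP-D3(BJ)/def2-SVP, 6.3 eV, is larger than the gap from the HOMO of partner B to the LUMO of partner A at B3LYP-D3(BJ)/def2-SVP, 4.7 eV.

The remaining question is one of energy, and energies are given in electronic energy at ωB97M-V/def2-TZVP//B3LYP-D3(BJ)/def2-SVP in the gas phase, unless something else is named, and a barrier is counted from the separated molecules. Partner A enters the saddle point with an electronic distortion energy of partner A of 16.2 kcal/mol at B3LYP-D3(BJ)/def2-SVP in the gas phase. Partner B comes to it with an electronic distortion energy of partner B of 2.7 kcal/mol at B3LYP-D3(BJ)/def2-SVP in the gas phase. The distorted pair shows an electronic interaction energy of -21.9 kcal/mol between the two distorted partners at the transition state at B3LYP-D3(BJ)/def2-SVP in the gas phase. Across the whole step the calculation has a reaction energy of -29.3 kcal/mol in electronic energy between the separate, relaxed molecules of the two sides at ωB97M-V/def2-TZVP//B3LYP-D3(BJ)/def2-SVP in the gas phase. The climb to the saddle point appears as a barrier in electronic energy above the separated molecules at B3LYP/6-31G(d)//B3LYP-D3(BJ)/def2-SVP in the gas phase that comes to 3.9 kcal/mol. The final figure for the climb is a barrier in electronic energy above the separated molecules at ωB97M-V/def2-TZVP//B3LYP-D3(BJ)/def2-SVP in the gas phase that comes to 2.5 kcal/mol. The blind forecast of 18.0 kcal/mol for the barrier in electronic energy above the separated molecules at ωB97M-V/def2-TZVP//B3LYP-D3(BJ)/def2-SVP in the gas phase came out 15.5 kcal/mol too high.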